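`CS[C:7](=[S:8])[O:9][CH2:1][CH2:3]O[Si](C)(C)C`

The case discussed here starts from a thiocarbonyl carbon, C7, which carries a methylthio group, a double bond to S8 and a single bond to O9. O9 links C7 to the methylene carbon C1. C1 is bonded to C3, and C3 holds the trimethylsilyloxy group and, among its hydrogens, H3. In the drawing, S8 and H3 stand at the two ends of the chain through C7, O9, C1 and C3. The whole step is drawn as `CS[C:7](=[S:8])[O:9][CH2:1][CH2:3]O[Si](C)(C)C>>CS[C:7]([SH:8])=[O:9].C[Si](C)(C)O[CH:3]=[CH2:1]`.

The step drawn here, read from left to right, is a Chugaev elimination.

The drawing alone fixes which bonds are concerned. H3 moves from carbon to sulfur: H3-S8 forms and H3-C3 breaks. C1-O9 breaks as well. In the fragment `[CH2:1]=[CH:3]O[Si](C)(C)C`, which keeps the trimethylsilyloxy group, C3-C1 rises to a double bond. In the fragment `CS[C:7](=[O:9])[SH:8]`, O9-C7 rises to a double bond and C7-S8 drops to a single bond. At the transition state the reacting atoms form a ring of six atoms: C1, C3, H3, S8, C7 and O9. What the structures leave open is the spacing of these changes along the path and the height of the climb.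

What follows is electronic energy at B3LYP-D3(BJ)/def2-SVP in the gas phase wherever nothing else is named, with each barrier counted from the minimum at the reactant end of the path. By bond order is meant the Wiberg bond order in the IAO basis, by charge the IAO charge.

The bonds to watch are C1-O9, H3-C3 and H3-S8. In the calculation, 24% into the stretch of the path in which the bonds change, the electronic energy at B3LYP-D3(BJ)/def2-SVP in the gas phase stands at 29.0 kcal/mol above the minimum at the reactant end of the path; H3-S8 is 2.12 Å long (bond order 0.08), H3-C3 is 1.11 Å long (0.84), C1-O9 is 1.75 Å long (0.71).

Where does the transition state lie? The transition state lies at 60% of the stretch of the path in which the bonds change. The calculation gives a barrier of 39.3 kcal/mol in electronic energy above the minimum at the reactant end of the path at B3LYP-D3(BJ)/def2-SVP in the gas phase. Beside it stands a barrier of 46.2 kcal/mol in electronic energy above the minimum at the reactant end of the path at ωB97M-V/def2-TZVP//B3LYP-D3(BJ)/def2-SVP in the gas phase.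

How far have the bond changes come at that saddle point? Judged by how far the bond changes have come at the transition state, 43% on average (under 40% early, over 60% late), the transition state is central; the per cent of the stretch says where it lies on the way, which is another measure.

Which of the two breaking bonds has come further there, C1-O9 or H3-C3? C1-O9 is further along than H3-C3 at the transition state.

Do these two bonds change together or one after the other? Along the path H3-C3 lags behind C1-O9. On the same scale, C1-O9 is half changed at 51% of the stretch of the path in which the bonds change, while H3-C3 is half changed at 68% of that stretch. At sulfur, H3-S8 is half changed at 69% of that stretch. Along the path the bonds change in one stage.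

The bond to look at next is H3-S8, with H3-C3 and C1-O9 beside it. Past the saddle point, 96% into the stretch of the path in which the bonds change, the electronic energy at B3LYP-D3(BJ)/def2-SVP in the gas phase stands at 21.2 kcal/mol above the minimum at the reactant end of the path; H3-S8 is 1.36 Å long (bond order 0.87), H3-C3 is 1.81 Å long (0.08), C1-O9 is 2.22 Å long (0.06). At 96% of that stretch the path is not yet at its end: the energy there lies 22.3 kcal/mol above the minimum at the product end of the path. The step comes with a -1.1 kcal/mol reaction energy in electronic energy between the minima at the two ends of the path at B3LYP-D3(BJ)/def2-SVP in the gas phase.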